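`CC[C:6](=[O:9])/[CH:7]=[C:5](/C)[O:3][C:2](=O)C(F)(F)F`

How does exchanging the 2-pyridyl group on C2 for a trifluoromethyl group alter the barrier of the acyl shift from O3 to O9?

The trifluoromethyl member runs `CC[C:6](=[O:9])/[CH:7]=[C:5](/C)[O:3][C:2](=O)C(F)(F)F>>CC/[C:6]([O:9][C:2](=O)C(F)(F)F)=[CH:7]/[C:5](C)=[O:3]`, and the 2-pyridyl member runs `CC[C:6](=[O:9])/[CH:7]=[C:5](/C)[O:3][C:2](=O)c1ccccn1>>CC/[C:6]([O:9][C:2](=O)c1ccccn1)=[CH:7]/[C:5](C)=[O:3]`. C2 is the carbonyl carbon of the ester, and it carries the group that varies. O3 is bonded to C5, which also bears a methyl group. O9 is the carbonyl oxygen on C6, which also bears an ethyl group. C7 stands between C5 and C6. In this step O9-C2 forms and O3-C2 breaks. C6-C7 rises to a double bond and C5-O3 rises to a double bond, while O9-C6 drops to a single bond and C7-C5 drops to a single bond. The varied group therefore sits directly on an atom that gains one bond and loses another.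

In the forecaster's view the group on C2 should govern the barrier through how electrophilic it makes C2. The trifluoromethyl group should leave C2 very electron-poor and should offer no conjugation to give up. The forecaster argued that the 2-pyridyl ring would stabilise the reactant by conjugation with the carbonyl and that this conjugation would be partly lost at a tetrahedral-like C2. The forecaster expected the trifluoromethyl member to have the lower barrier and also estimated the gap between the two members.

The level is ωB97M-V/def2-TZVP//B3LYP-D3(BJ)/def2-SVP in the gas phase and the energies are given in electronic energy, unless something else is named; a barrier is counted from the reactant at its lowest located minimum. On the direction of the effect, the blind forecast that the trifluoromethyl member would have the lower barrier holds: the barrier in electronic energy above the reactant at its lowest located minimum at ωB97M-V/def2-TZVP//B3LYP-D3(BJ)/def2-SVP in the gas phase for the 2-pyridyl member, 14.0 kcal/mol, is higher than that for the trifluoromethyl member, 9.1 kcal/mol. The blind forecast of 5.0 kcal/mol for the gap by which the trifluoromethyl member would lie below the other, both barriers taken in electronic energy above the reactant at its lowest located minimum at ωB97M-V/def2-TZVP//B3LYP-D3(BJ)/def2-SVP in the gas phase, came out 0.1 kcal/mol too large, which counts as a hit. As a difference between the members, the barrier in electronic energy above the reactant at its lowest located minimum at ωB97M-V/def2-TZVP//B3LYP-D3(BJ)/def2-SVP in the gas phase of the trifluoromethyl member lies 4.9 kcal/mol below that of the 2-pyridyl member.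

Now the transition states. Charges are IAO charges and bond orders are Wiberg bond orders in the IAO basis, at B3LYP-D3(BJ)/def2-SVP. Turning to the two bonds at C2, O9-C2 and O3-C2, the two members are about the same in the mean share of their change in bond order that the two forming and breaking bonds have made, the charge on O9, the charge on O3 and the synchronicity, all at the transition state. The transition state is central in both members. On C2 itself, the atom that carries the varied group, the charge on C2 at the transition state of the trifluoromethyl member, 0.50 e, is more negative than that at the transition state of the 2-pyridyl member, 0.53 e. For the end of the step, the reaction energy in electronic energy between the separate, relaxed molecules of the two sides at ωB97M-V/def2-TZVP//B3LYP-D3(BJ)/def2-SVP in the gas phase for the 2-pyridyl member, 0.2 kcal/mol, and that for the trifluoromethyl member, 0.3 kcal/mol, are about the same. Finally, the barrier in electronic energy above the reactant at its lowest located minimum at B3LYP-D3(BJ)/def2-SVP in the gas phase for the 2-pyridyl member, 13.9 kcal/mol, is higher than that for the trifluoromethyl member, 8.7 kcal/mol.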